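`CC[n:5]1[n:7][c:2](-c2ccc(Br)cc2)[o:3][c:9]1=O`

Notes to self, starting from the drawing. An ethyl group sits on N5, attached through its methylene carbon. C2 bears a phenyl ring with a bromine para to the attachment point. C9 bears an exocyclic carbonyl oxygen. N7 and O3 carry no substituent: N7 is bonded to N5 and C2, and O3 is bonded to C2 and C9. The heterocycle is a five-membered ring. The step on one line: `CC[n:5]1[n:7][c:2](-c2ccc(Br)cc2)[o:3][c:9]1=O>>CC[N-:5][N+:7]#[C:2]c1ccc(Br)cc1.O=[C:9]=[O:3]`.

The step drawn here, read from left to right, is a loss of carbon dioxide from a 1,3,4-oxadiazol-2(3H)-one to a nitrile imine.

Now the ring, atom by atom. Two bonds break, C2-O3 and N5-C9. Those two cuts lift O3 and C9 out of the ring as one unit, and the carbonyl oxygen on C9 goes with them. That unit is the carbon dioxide on the right of the arrow. Nothing forms between atoms that were unbonded on the left, and one molecule goes in while two come out.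

Take the carbon dioxide side. C9 has three neighbours in the ring compound: N5, O3 and the carbonyl oxygen. On the right its neighbours are the two oxygens. C9-O3 rises to a double bond, and that carbon then carries two double bonds to oxygen.

Take the other side. The atoms N5, N7 and C2 remain as an open chain in that order, and the only ring left in this fragment is the bromophenyl ring. C2 has O3, N7 and the aryl carbon as neighbours on the left. On the right its neighbours are N7 and that same aryl carbon. C2-N7 is drawn as a double bond in the ring compound and as a triple bond in the chain.

Formal charges: the ring compound has none as drawn, and neither does the carbon dioxide. The chain has a formal minus charge on N5 and a formal plus charge on N7, and it is neutral overall. The substituents are drawn alike on both sides: the ethyl group is on N5 throughout, the bromophenyl group is on C2 throughout, and the bromine stays on its phenyl ring.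

Energies are electronic, at B3LYP-D3(BJ)/def2-SVP in the gas phase, counted from the minimum at the reactant end of the path; how far a bond has come means the share made of its change in Wiberg bond order between the path's two ends. The step has a barrier of 54.9 kcal/mol and a reaction energy of +42.7 kcal/mol. At the saddle point C2-O3 measures 2.48 Å (bond order 0.11) and N5-C9 measures 1.66 Å (bond order 0.62). 68%: so far, on the mean, the two breaking bonds have come at the saddle point; over 98 steps of the class, computed alike, the median is 69%, and the middle eight tenths run from 68% to 70%: this step lies at the lower edge of that span, within a point of its end. Cut in two at their median reaction energy, +38.4 kcal/mol, these steps part so: the less uphill half has its saddle points at a median of 70%, the other half at 68%: 2 points apart, the less uphill half the further along, but step by step the tie is weak (a correlation of -0.44 between reaction energy and progress; short of -0.50): in this class the two halves do not part clearly; this step is of the more uphill half. Taken class by class, 167 classes computed alike: the classes' saddle points lie at a median of 26% in the third with the most downhill median reaction energies (-107.9 kcal/mol to -35.0 kcal/mol), 39% in the middle third, 51% in the third at the uphill end (-7.8 kcal/mol to +38.4 kcal/mol); this step's class, at +38.4 kcal/mol, belongs to the last third; for related steps textbooks know this direction, the more downhill the earlier the saddle point, as the Hammond postulate; inside this step's own class, as said, the halves do not show it. Of every 100 steps of this step's class 99 have the bond in C2-O3's place further along at the saddle point, 0 the one in N5-C9's place, and in 1 the two are level or no call can be made; in this step C2-O3 is the further along. Eight of ten or more of the steps of this step's class keep within one point of its median; allow for as much on a next step of the class.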